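`CC(=O)[CH:9]=[N+:2]=[N-:7].C/[CH:4]=[CH:3]/C=O`

Five atoms carry everything that changes here: C9, N2 and N7 of the diazo ketone `CC(=O)[CH:9]=[N+:2]=[N-:7]`, and C3 and C4 of the enal `C/[CH:4]=[CH:3]/C=O`. At the saddle point these reacting atoms form a ring of five. What has to happen for the product `CC(=O)[C@@H:9]1[N:2]=[N:7][C@@H:4](C)[C@@H:3]1C=O` to result? C9-C3 forms and N7-C4 forms. C9-N2 drops to a single bond, and C3-C4 drops to a single bond. The acetyl group stays on C9, the aldehyde group on C3 and the methyl group on C4.

Where do the structures come from? The saddle point and the minima on both sides of it were optimised at B3LYP-D3(BJ)/def2-SVP in the gas phase. Every other level named below is a single point on those structures.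

A sceptic now has three things to ask. How high is the barrier at the level of the geometries? What does the dispersion term contribute to that number? What does each of the other levels make of the same saddle point?

Before any number, the convention: energies are given in electronic energy at B3LYP-D3(BJ)/def2-SVP in the gas phase, unless something else is named, and a barrier is counted from the separated molecules.

The dispersion term comes up at once, and the answer is a number: at B3LYP-D3(BJ)/def2-SVP, in electronic energy, the D3(BJ) dispersion term lowers the barrier, counted from the separated molecules, by 8.9 kcal/mol. Next, what does exchanging the level do? Here the calculation finds that in electronic energy in the gas phase, the change from B3LYP-D3(BJ)/def2-SVP to ωB97X-D/def2-SVP//B3LYP-D3(BJ)/def2-SVP raises the barrier, counted from the separated molecules, by 2.8 kcal/mol.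

With the shifts said, which barriers stand behind them? The answer comes level by level: keeping the structures of the saddle point and of the minima on both sides as B3LYP-D3(BJ)/def2-SVP gave them, the barrier in electronic energy above the separated molecules in the gas phase is 14.0 kcal/mol at B3LYP-D3(BJ)/def2-SVP, 22.8 kcal/mol at B3LYP/def2-SVP, 13.0 kcal/mol at PBE0-D3(BJ)/def2-SVP and 16.8 kcal/mol at ωB97X-D/def2-SVP.

What remains to be known is the energy of the product side against the reactant side. The geometry's own level has a reaction energy in electronic energy between the separate, relaxed molecules of the two sides at B3LYP-D3(BJ)/def2-SVP in the gas phase that comes to -22.1 kcal/mol. With the dispersion term left out there is a reaction energy in electronic energy between the separate, relaxed molecules of the two sides at B3LYP/def2-SVP//B3LYP-D3(BJ)/def2-SVP in the gas phase that comes to -14.4 kcal/mol. The next level in the series yields a reaction energy in electronic energy between the separate, relaxed molecules of the two sides at PBE0-D3(BJ)/def2-SVP//B3LYP-D3(BJ)/def2-SVP in the gas phase that comes to -30.3 kcal/mol. The series closes with a reaction energy in electronic energy between the separate, relaxed molecules of the two sides at ωB97X-D/def2-SVP//B3LYP-D3(BJ)/def2-SVP in the gas phase that comes to -30.0 kcal/mol.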